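`C=[C:3](C[O:4][C:6](=O)O)[O:2]O`

C6-O2 and C3-O4 are the bonds to be made, C6-O4 and C3-O2 the bonds to be broken, in `C=[C:3](C[O:4][C:6](=O)O)[O:2]O>>C=[C:3]1C[O:4]1.O=[C:6](O)[O:2]O`. In this step, as in every member of its class, two carbon-oxygen bonds form and two carbon-oxygen bonds break; the members are steps that start from one molecule, all from two public data sets and recomputed here. The sorting looks at the changing bonds and at which of them share an atom, at nothing beyond in the molecule; the members hold up to 9 non-hydrogen atoms.

What does the open-chain reactant carry at its reacting atoms? C3 is an alkene carbon: it bears a double bond to a terminal methylene group, a hydroperoxy group attached through O2, and a methylene carbon joined to O4. O4 is the ester oxygen of a carbonate group, linking that methylene carbon to C6. Beside O4, C6 bears a carbonyl oxygen and a hydroxyl group.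

Which atoms take part in the exchange? The reacting atoms are C3, O2, C6 and O4, and at the saddle point they form a ring of four atoms.

What is new in the products? In `C=[C:3]1C[O:4]1`, C3-O4 closes a three-membered ring made of C3, O4 and the methylene carbon between them, and C3 now bears O4 in place of O2. In `O=[C:6](O)[O:2]O`, the new bond C6-O2 gives C6 the hydroperoxy group in place of O4, next to its carbonyl oxygen and hydroxyl group.

Counted from the minimum at the reactant end of the path: electronic energies, gas phase, geometries from B3LYP-D3(BJ)/def2-SVP throughout.

+0.5 kcal/mol: by so much this step's barrier moves from B3LYP-D3(BJ)/def2-SVP, 91.2 kcal/mol, to ωB97M-V/def2-TZVP, 91.7 kcal/mol. The class's own record, 127 steps computed alike: a median move of +3.4 kcal/mol, eight of ten from +0.9 kcal/mol to +5.3 kcal/mol: this step lies under the lower end of that span. What carries over to a next step computed alike is the barrier at B3LYP-D3(BJ)/def2-SVP plus the class's median, with an allowance of 2.5 kcal/mol, as an estimate of the barrier at ωB97M-V/def2-TZVP: it held in eight of ten or more of these steps. On this step itself the barrier at B3LYP-D3(BJ)/def2-SVP lies 0.5 kcal/mol from the one at ωB97M-V/def2-TZVP; the median added brings it to 94.6 kcal/mol, 2.9 kcal/mol away: outside the allowance; for this one step adding the median widens the miss. This step is one of the 127 steps counted.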